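Given `[CH:5]#[N+:9][CH2-:3].COC(=O)[CH:8]=[CH2:6]>>COC(=O)[C@H:8]1[CH2:3][N:9]=[CH:5][CH2:6]1`, the forecaster reasoned that the carbanion carbon C3 should be strongly nucleophilic. The step drawn here, read from left to right, is a 1,3-dipolar cycloaddition of a nitrile ylide to an alkene. Partner A is `[CH:5]#[N+:9][CH2-:3]`, which bears C3, C5 and N9, and partner B is `[CH2:6]=[CH:8]C(=O)OC`, which bears C6 and C8.

What must change in the bonds? Two bonds form, C5-C6 and C3-C8, while C6-C8 drops to a single bond and C5-N9 drops to a double bond. The product holds a five-membered ring. The ester group stands on C8.

How high should the climb be? The forecaster reasoned that a dipole this reactive would donate readily into the alkene, which should keep the barrier down. It also argued, from its view of C3, that joining C3 to C8 would be a mismatch, since C8 should be the less electrophilic carbon of the alkene. The forecaster concluded that this mismatch would push the barrier up.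

How long should the two forming bonds be at the saddle point? The forecaster expected C3-C8 to be the shorter one, since it took C3, probably mistakenly, for the more nucleophilic end of the dipole, which in a simple nitrile ylide is usually the nitrile carbon, here C5. It expected C5-C6 to be the longer one, since on its premise C5 would be the less nucleophilic end.

Where on the path should the saddle point sit? The forecaster reasoned that a reactive dipole and a strongly exothermic process would place it early. Both forming bonds should then still be long.

Now to the calculation, and to the energies. Unless something else is named, barriers are counted from the separated molecules and given in electronic energy, in the gas phase, at ωB97M-V/def2-TZVP//B3LYP-D3(BJ)/def2-SVP. The path has a single stage. The saddle point found has the ester carbonyl group s-cis to the reacting C6-C8 double bond, and it carries a single imaginary frequency of 307i cm-1. Across the step the calculation finds a reaction energy that comes to -76.4 kcal/mol between the separate, relaxed molecules of the two sides, in electronic energy at ωB97M-V/def2-TZVP//B3LYP-D3(BJ)/def2-SVP in the gas phase. The first figure for the climb is a barrier that comes to 4.3 kcal/mol above the complex of the two partners, in electronic energy at ωB97M-V/def2-TZVP//B3LYP-D3(BJ)/def2-SVP in the gas phase. The second figure is a barrier that comes to 0.4 kcal/mol above the separated molecules, in electronic energy at ωB97M-V/def2-TZVP//B3LYP-D3(BJ)/def2-SVP in the gas phase. The blind forecast of 8.0 kcal/mol for the barrier in electronic energy above the separated molecules at ωB97M-V/def2-TZVP//B3LYP-D3(BJ)/def2-SVP in the gas phase was 7.6 kcal/mol too high.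

What does it cost to bend the two partners into their shapes at the saddle point? The electronic distortion energy of partner B at B3LYP-D3(BJ)/def2-SVP in the gas phase, 2.8 kcal/mol, is smaller than that of partner A, 7.0 kcal/mol. Set against these two costs stands an electronic interaction energy of -12.1 kcal/mol between the two distorted partners at the transition state at B3LYP-D3(BJ)/def2-SVP in the gas phase.

What are the forming bonds at that point? The optimised structure has C5-C6 measuring 2.32 Å at the transition state. The forecast of 2.50 Å for C5-C6 was 0.18 Å too long. The second forming bond appears in the same structure with C3-C8 measuring 2.68 Å. The forecast of 2.22 Å for C3-C8 was 0.46 Å too short. The motion across the saddle point involves both of these bonds. Of the stretching of the two forming bonds in the imaginary mode, C5-C6 makes up 71%. The finished ring has C5-C6 measuring 1.51 Å at the product end of the path and C3-C8 measuring 1.57 Å.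

How far along the path does the saddle point stand? The charges are IAO charges and the bond orders are of Wiberg's kind, in the IAO basis, at B3LYP-D3(BJ)/def2-SVP. The structure shows a bond order of 0.28 for C5-C6 at the transition state and a bond order of 0.16 for C3-C8. C5-C6 stands at 24% of its change in bond order, and C3-C8 stands at 15% of its change in bond order. The two forming bonds have made 20% of their change in bond order on average. The same structure has a synchronicity of 0.75 at the transition state. The blind forecast that the transition state would be early holds: the saddle point is early.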